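`C=[CH:2][O:9][CH:3]=[CH2:6]`

The bond to be made is C2-C6 and the bond to be broken is C2-O9, in the reaction `C=[CH:2][O:9][CH:3]=[CH2:6]>>C=[CH:2][CH2:6][CH:3]=[O:9]`. In this step a carbon-carbon bond forms, a carbon-oxygen bond breaks, a carbon-oxygen single bond becomes a double bond and a carbon-carbon double bond becomes a single bond; the steps of its class, steps that start from one molecule, taken from a public data set and computed anew, all share this pattern of bonds between the same elements. The sorting looks at the changing bonds and at which of them share an atom, at nothing beyond in the molecule; the members hold up to 10 non-hydrogen atoms.

The reactant is divinyl ether, an open chain of five heavy atoms with no ring and no formal charge. O9 stands between two vinyl groups, bonded to C2 of the one and to C3 of the other, and carries no hydrogen. C2 bears one hydrogen and a double bond to an unlabelled methylene carbon. C3 bears one hydrogen and a double bond to C6, a methylene end with two hydrogens. In the reactant, three bonds separate C2 from C6, and the path between them runs through O9 and C3. The reacting atoms are C2, O9, C3 and C6, and at the saddle point they form a ring of four atoms. C3-O9 rises to a double bond, and C3-C6 drops to a single bond. The product is an unsaturated aldehyde, also an open chain. New in it is the link between C2 and C6, which makes C6 a methylene carbon bonded to both C2 and C3. C3 is now an aldehyde carbon, with one hydrogen and a double bond to O9, and O9 is a carbonyl oxygen bonded to C3 alone.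

Both barriers count from the minimum at the reactant end of the path, at B3LYP-D3(BJ)/def2-SVP, with geometries and harmonic frequencies of that level, as an ideal gas at 298.15 K and 1 atm; in this class one molecule passes through the saddle point. To the electronic barrier are added the changes in zero-point energy and thermal enthalpy and the entropy term, which is minus the temperature times the change in entropy. For this step the calculation gives 76.5 kcal/mol in electronic energy and 73.7 kcal/mol in free energy: its correction is -2.8 kcal/mol. The class is counted over 79 steps: their median correction is -1.8 kcal/mol, and four in five of them fall between -3.5 kcal/mol and -0.3 kcal/mol; the step told here lies inside that range. For a further step of the class: its electronic barrier less 1.8 kcal/mol, margin 1.7 kcal/mol: enough in at least four of five counted steps. The rule's answer for this step is 74.7 kcal/mol, the calculated barrier 73.7 kcal/mol; they part by 1.0 kcal/mol: inside the margin.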